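`COc1cccc([C@@H:1]([CH:3]=[CH2:7])[O:6][C:4](C(F)(F)F)=[NH:5])c1`

On C1 of `COc1cccc([C@@H:1]([CH:3]=[CH2:7])[O:6][C:4](C(F)(F)F)=[NH:5])c1` sit a meta-methoxyphenyl ring, O6 and the vinyl carbon C3, which ends in the methylene carbon C7. O6 joins C1 to C4, and C4 bears the trifluoromethyl group and a double bond to N5, which carries one hydrogen. Across the arrow the step is `COc1cccc([C@@H:1]([CH:3]=[CH2:7])[O:6][C:4](C(F)(F)F)=[NH:5])c1>>COc1cccc(/[CH:1]=[CH:3]\[CH2:7][NH:5][C:4](C(F)(F)F)=[O:6])c1`. The step drawn here, read from left to right, is a [3,3]-sigmatropic rearrangement of an allylic imidate to an amide (the Overman type). N5-C7 forms and O6-C1 breaks. C4-O6 rises to a double bond, N5-C4 drops to a single bond, C1-C3 rises to a double bond, and C3-C7 drops to a single bond. The aryl ring stays on C1 and the trifluoromethyl group stays on C4. In the drawn product C1 and C3 share the double bond, C7 is a methylene carbon bound to N5, and O6 is the carbonyl oxygen on C4. The reacting atoms N5, C4, O6, C1, C3 and C7 form a ring of six atoms at the transition state, a chair.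

The forecaster reasoned that the aryl ring would stabilise the character developing at C1 as the carbon-oxygen bond loosens. The forecaster thought the trifluoromethyl group would make that bond easier to break. The forecaster concluded that O6-C1 would change before N5-C7. The forecaster argued that the aryl ring and the amide product would place the transition state near the middle. The forecaster expected one stage through a single transition state. The forecaster judged the barrier from the aryl ring and the trifluoromethyl group.

Bond orders are Wiberg bond orders in the IAO basis and charges are IAO charges. Energies are given in electronic energy at B3LYP-D3(BJ)/def2-SVP in the gas phase and a barrier is counted from the minimum at the reactant end of the path, unless something else is named. The bonds to look at are N5-C7 and O6-C1; once 3% of the stretch of the path in which the bonds change lies behind, the electronic energy at B3LYP-D3(BJ)/def2-SVP in the gas phase has come to 17.8 kcal/mol above the minimum at the reactant end of the path; N5-C7 measures 2.66 Å (bond order 0.03), O6-C1 measures 1.56 Å (0.78).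

Where does the transition state lie? 42% of the stretch of the path in which the bonds change lies before the transition state. The blind forecast that the transition state would be central holds: judged by how far the bond changes have come at the transition state, 44% on average (under 40% early, over 60% late), the transition state is central; the per cent of the stretch says where it lies on the way, which is another measure.

Do N5-C7 and O6-C1 change together or one after the other? O6-C1 is half changed at 32% of the stretch of the path in which the bonds change, and N5-C7 is half changed at 62% of that stretch. O6-C1 is further along than N5-C7 at the transition state. Concerning the sequence, the blind forecast that O6-C1 would change before N5-C7 along the path holds: along the path O6-C1 changes before N5-C7. The forecast that the path would run in one stage holds: the path runs in one stage.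

How high is the transition state? The calculation gives a barrier that comes to 35.7 kcal/mol above the minimum at the reactant end of the path, in electronic energy at ωB97M-V/def2-TZVP//B3LYP-D3(BJ)/def2-SVP in the gas phase. Beside it stands a barrier that comes to 28.5 kcal/mol above the minimum at the reactant end of the path, in electronic energy at B3LYP-D3(BJ)/def2-SVP in the gas phase. The blind forecast of 26.0 kcal/mol for the barrier in electronic energy above the minimum at the reactant end of the path at B3LYP-D3(BJ)/def2-SVP in the gas phase turned out 2.5 kcal/mol too low.

Then N5-C7 and O6-C1 come up once more; once 97% of the stretch of the path in which the bonds change lies behind, the electronic energy at B3LYP-D3(BJ)/def2-SVP in the gas phase has come to 2.7 kcal/mol above the minimum at the reactant end of the path; N5-C7 measures 1.56 Å (bond order 0.90), O6-C1 measures 2.51 Å (0.02). From the point at 97% of that stretch the energy has 25.3 kcal/mol yet to fall to the minimum at the product end of the path. The step comes with a -22.6 kcal/mol reaction energy between the minima at the two ends of the path, in electronic energy at B3LYP-D3(BJ)/def2-SVP in the gas phase.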